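Which bonds have to be made and broken, by atom label, in `CC[C@@H:2](CC(=O)OC)[C:8](=O)[CH:7]=[N+:4]=[N-:6]>>CC[C@@H:2](CC(=O)OC)[CH:7]=[C:8]=O.[N:4]#[N:6]`?

The step drawn here, read from left to right, is a Wolff rearrangement.

One bond forms, C2-C7. Two bonds break, C2-C8 and C7-N4. C8-C7 is drawn as a single bond on the left and rises to a double bond. N4-N6 is drawn as a double bond on the left and as a triple bond on the right. That makes five reacting atoms to keep track of: C2, C7, C8, N4 and N6.

Now the reactant, one neutral molecule, a diazo ketone that also carries a methyl ester group. C2 is a stereocentre with four different substituents: a hydrogen, an ethyl group, a methylene bearing the methyl ester group, and the carbonyl carbon C8. C8 bears the ketone oxygen and is bonded to C2 and C7. C7 bears one hydrogen and the diazo group. In that group, the inner nitrogen N4 carries the formal plus charge and the terminal nitrogen N6 carries the formal minus charge. Neither the ethyl group nor the methyl ester group has a bond on the list of changes, and the drawing holds no ring on either side.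

Two molecules stand on the right. One is dinitrogen, made up of N4 and N6. The other is a ketene, and what is new in it is the C2-C7 bond. C7 now bears C2, its hydrogen and a double bond to C8, while C8 bears two double bonds, one to C7 and one to the oxygen. Neither product carries a formal charge. Worth noting for the stereocentre: the labelled drawing keeps the same stereo mark at C2 on both sides, with C7 in the place of C8.

In this class one molecule passes through the saddle point; level, geometries and harmonic frequencies: B3LYP-D3(BJ)/def2-SVP; an ideal gas, 298.15 K, 1 atm; barriers count from the reactant at its lowest located minimum.

Added here are the changes in zero-point energy and thermal enthalpy and the entropy term, which is minus the temperature times the change in entropy.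

41.9 kcal/mol in electronic energy, 36.7 kcal/mol in free energy: a correction of -5.2 kcal/mol.

The entropy term alone comes to -2.3 kcal/mol: a single molecule keeps its translation and nearly all its rotation on the way to the saddle point.

104 reactions of the class are counted: their median correction is -4.9 kcal/mol, and four of five run from -5.6 kcal/mol to -3.6 kcal/mol; here it lies inside that range.

For a further reaction of the class: its electronic barrier less 4.9 kcal/mol, margin 1.3 kcal/mol: enough in at least four of five counted reactions.

Here: 41.9 kcal/mol less 4.9 kcal/mol leaves 37.0 kcal/mol, against 36.7 kcal/mol computed: 0.3 kcal/mol apart, inside the margin. On the same geometries the more reliable ωB97M-V/def2-TZVP gives this step an electronic barrier of 31.4 kcal/mol.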